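The step as drawn: `N#C[C:8]1(C#N)[CH2:1][N:4]1c1ccc(-c2cc(F)cc(F)c2)cc1>>N#C[C-:8](C#N)[N+:4](c1ccc(-c2cc(F)cc(F)c2)cc1)=[CH2:1]`. The reactant `N#C[C:8]1(C#N)[CH2:1][N:4]1c1ccc(-c2cc(F)cc(F)c2)cc1` holds a three-membered ring with one nitrogen. What sits on the ring atoms? C8 carries two cyano groups, C1 is a methylene, and N4 carries an aryl ring that bears a difluorophenyl group at its para position. The step drawn here, read from left to right, is a ring opening of an aziridine to an azomethine ylide. What has to change? C8-C1 breaks, and N4-C1 rises to a double bond. N4 stays bonded to both carbons, and the product is drawn with a formal positive charge on N4 and a formal negative charge on C8.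

Several things remain open. How stretched is the breaking bond at the transition state? How far has each bond come there? Does charge gather on C8 on the way? In how many stages does the path run? The path has a single stage. For the breaking bond, the path runs from C8-C1 at 1.52 Å at the reactant end of the path to C8-C1 at 2.01 Å at the transition state.

To put a number on each bond's progress, a definition is needed: by bond order is meant the Wiberg bond order in the IAO basis, by charge the IAO charge, at B3LYP-D3(BJ)/def2-SVP. The calculation finds a C8-C1 bond order of 0.51 at the transition state beside an N4-C1 bond order of 1.23. On the breaking bond, C8-C1 has made 57% of its change in bond order. Where between reactant and product does this structure lie? This is a central transition state.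

Now the charges, atom by atom. C8 has 0.05 e on C8 at the reactant end of the path, then -0.03 e on C8 at the transition state. C1 carries -0.12 e on C1 at the reactant end of the path, then -0.10 e on C1 at the transition state.

That leaves the energy, and its terms need stating. What follows is electronic energy at PBE0-D3(BJ)/def2-SVP on geometries from B3LYP-D3(BJ)/def2-SVP in the gas phase wherever nothing else is named, with each barrier counted from the reactant at its lowest located minimum. How high is the climb? The calculation arrives at a barrier in electronic energy above the reactant at its lowest located minimum at PBE0-D3(BJ)/def2-SVP//B3LYP-D3(BJ)/def2-SVP in the gas phase that comes to 28.0 kcal/mol. Where does the step end? The two sides are separated by a reaction energy of 3.8 kcal/mol in electronic energy between the separate, relaxed molecules of the two sides at PBE0-D3(BJ)/def2-SVP//B3LYP-D3(BJ)/def2-SVP in the gas phase.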